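Bonds to make and break in `CCO[C:5]1=[CH:9][C:7](C)(C)[S:1][CH:6]=[CH:2]1>>CCO/[C:5]([CH:9]=[C:7](C)C)=[CH:2]/[CH:6]=[S:1]`: S1-C7 is the one bond that breaks, and the list of new links between atoms that start apart is empty. The step drawn here, read from left to right, is a six-electron ring opening of a 2H-thiopyran, in which the bond from sulfur to the saturated ring carbon breaks, to an open-chain thiocarbonyl compound with a cis middle double bond. The reactant is a six-membered ring with one sulfur atom and two carbon-carbon double bonds, C5-C9 and C2-C6 as drawn. S1 has two neighbours there, C6 and C7. C7 carries two methyl groups, and its ring bonds go to S1 and C9. C5 carries an ethoxy group, attached through oxygen. C9, C2 and C6 carry one hydrogen each. The product is an open chain running S1, C6, C2, C5, C9, C7, with sulfur as a terminal atom on C6. With S1-C7 gone, S1-C6 rises to a double bond, C7-C9 rises to a double bond, and C5-C2 rises to a double bond. C9-C5 drops to a single bond, and C2-C6 drops to a single bond. In the product, the ethoxy group stands on the C5-C2 double bond, and both methyl groups stand on C7, at the end of the C7-C9 double bond. The comparison is of electronic energies in the gas phase; the geometries come from B3LYP-D3(BJ)/def2-SVP and stay the same at both levels; each reaction energy is taken between the reactant and the product, each at its lowest located minimum. This step's reaction energy reads 9.9 kcal/mol at B3LYP-D3(BJ)/def2-SVP and 14.2 kcal/mol at ωB97M-V/def2-TZVP; that is a shift of +4.3 kcal/mol. Among the 290 steps counted for this class, the shift has a median of +5.6 kcal/mol, eight of ten from +3.8 kcal/mol to +7.0 kcal/mol; this step, one of those counted, lies inside that span. For a further step in this class, the class's rule gives its reaction energy at ωB97M-V/def2-TZVP as the one at B3LYP-D3(BJ)/def2-SVP plus 5.6 kcal/mol, with a margin of 1.8 kcal/mol, that span's farthest reach from its median; such a margin covers the move from one level to the other and says nothing of the error left at the second. Worked on this step, 9.9 kcal/mol plus 5.6 kcal/mol makes 15.5 kcal/mol; the value computed at ωB97M-V/def2-TZVP is 14.2 kcal/mol, 1.3 kcal/mol away, inside the margin.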